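`C[N:7](O)[CH:1](C)[CH2:5][OH:8]`

In the reactant as drawn, C1 carries a methyl group, a hydrogen and N7, and N7 carries a methyl group and a hydroxyl group; the neighbouring C5 is a methylene carbon bearing the hydroxyl oxygen O8. The case under discussion is `C[N:7](O)[CH:1](C)[CH2:5][OH:8]>>C[N:7](O)[CH2:5][CH:1](C)[OH:8]`, in which the nitrogen and the oxygen exchange carbons. Four bonds change: C5-N7 forms and C1-O8 forms, while C5-O8 breaks and C1-N7 breaks. The reacting atoms form a ring of four atoms at the transition state.

The forecaster pictured a double migration across the carbon-carbon bond. The forecaster reasoned that the nitrogen lone pair would reach toward the primary carbon C5. C5-O8 was expected to stretch and break earliest while the nitrogen bridged both carbons. Only then would the displaced oxygen swing onto C1 and push off C1-N7. C5-O8 should therefore change before C1-N7, and the forecaster concluded that the path would run in two stages under its single transition state. The forecaster argued that a hydroxyl group would be a poor leaving group with no proton transfer to assist it, and it expected the step to be extremely demanding. The forecaster judged that bond making and bond breaking would straddle the transition state evenly, and it expected a central position between reactant and product.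

What follows is electronic energy at B3LYP-D3(BJ)/def2-SVP in the gas phase wherever nothing else is named, with each barrier counted from the minimum at the reactant end of the path. Bond orders are Wiberg bond orders in the IAO basis.

Take the four reacting atoms C5, N7, C1 and O8: at 3% of the stretch of the path in which the bonds change the electronic energy at B3LYP-D3(BJ)/def2-SVP in the gas phase is 32.2 kcal/mol above the minimum at the reactant end of the path, with C5-N7 at 2.14 Å (bond order 0.07), C1-O8 at 2.34 Å (0.02), C5-O8 at 1.61 Å (0.86), C1-N7 at 1.53 Å (0.91).

Where on this stretch does the transition state lie? The transition state lies at 49% of the stretch of the path in which the bonds change. The blind forecast that the transition state would be central holds: judged by how far the bond changes have come at the transition state, 49% on average (under 40% early, over 60% late), the transition state is central; the per cent of the stretch says where it lies on the way, which is another measure.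

How high does the path climb at that saddle point? The calculation gives a barrier of 90.6 kcal/mol in electronic energy above the minimum at the reactant end of the path at ωB97M-V/def2-TZVP//B3LYP-D3(BJ)/def2-SVP in the gas phase. Beside it stands a barrier of 90.8 kcal/mol in electronic energy above the minimum at the reactant end of the path at B3LYP-D3(BJ)/def2-SVP in the gas phase. The blind forecast of 62.0 kcal/mol for the barrier in electronic energy above the minimum at the reactant end of the path at B3LYP-D3(BJ)/def2-SVP in the gas phase came out 28.8 kcal/mol too low.

Do the bonds change together or one after the other? Along the path C1-O8 lags behind C5-O8. C5-O8 is half changed at 36% of the stretch of the path in which the bonds change, and C1-O8 is half changed at 66% of that stretch. As for C5-O8 and C1-N7, the blind forecast that C5-O8 would change before C1-N7 along the path has the numbers leaning in its favour: they put C5-O8 ahead, though not by enough on every measure for a firm call. On the course of the path as a whole, the forecast that the path would run in two stages does not hold: along the path the bonds change in one stage.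

Now the atoms C1 and O8: at 51% of the stretch of the path in which the bonds change the electronic energy at B3LYP-D3(BJ)/def2-SVP in the gas phase is 90.7 kcal/mol above the minimum at the reactant end of the path, with C5-N7 at 1.75 Å (bond order 0.59), C1-O8 at 2.12 Å (0.27), C5-O8 at 2.08 Å (0.27), C1-N7 at 1.82 Å (0.52). At 51% of that stretch the path is not yet at its end: the energy there lies 94.4 kcal/mol above the minimum at the product end of the path. The step carries a reaction energy of -3.7 kcal/mol in electronic energy between the minima at the two ends of the path at B3LYP-D3(BJ)/def2-SVP in the gas phase.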